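`CC(=O)/[CH:8]=[N+:1](/C)[O-:5].O=C[CH:4]=[CH2:3]`

An acetyl group sits on C8 of the nitrone `CC(=O)/[CH:8]=[N+:1](/C)[O-:5]`, and a formyl group sits on C4 of the alkene `O=C[CH:4]=[CH2:3]`; the product as drawn is `CC(=O)[C@H:8]1[N:1](C)[O:5][CH2:3][C@H:4]1C=O`. As drawn, from left to right, this step is a 1,3-dipolar cycloaddition of a nitrone to an alkene. In the nitrone, C8 carries one hydrogen besides the acetyl group and is double-bonded to N1. N1 bears a methyl group and a positive formal charge, and O5, joined to N1, bears the negative formal charge. In the alkene, C4 carries one hydrogen besides the formyl group, and C3 is the methylene end. Two bonds form: C8-C4 joins the carbon bearing the acetyl group to the carbon bearing the formyl group, and O5-C3 joins the nitrone oxygen to the methylene end. C8-N1 drops to a single bond, and C4-C3 drops to a single bond. The product is a five-membered ring of C8, N1, O5, C3 and C4, with both formal charges gone, and C8 and C4 are its two stereocentres. At the saddle point the reacting atoms form a ring of five atoms, in the exo shape, with the formyl group as the reference group. Every structure stays as optimised in the gas phase; a solvent model changes the energy alone; as its zero a barrier has the separated molecules; all barriers rest on electronic energies from B3LYP-D3(BJ)/def2-SVP. In the gas phase this step's barrier is 5.5 kcal/mol; in a conductor-like polarizable continuum model of acetonitrile it is 7.6 kcal/mol; that makes a shift of +2.1 kcal/mol. In the class as counted, 489 steps, the barrier shifts by a median of +3.0 kcal/mol, in eight of ten steps by +1.6 kcal/mol to +4.4 kcal/mol; this step is one of the counted; it lies within that span. Turning to a further step of this class, the barrier in the gas phase plus 3.0 kcal/mol serves as the estimate of the one in the conductor-like model of acetonitrile, plus or minus 1.4 kcal/mol, the span's greatest distance from the median; the margin takes up the spread of the shift: how near a continuum model comes to a real solvent is another matter. For the step at hand, 5.5 kcal/mol plus 3.0 kcal/mol gives 8.5 kcal/mol; computed in the conductor-like model of acetonitrile, the barrier is 7.6 kcal/mol, and that leaves 0.9 kcal/mol, inside the margin; without the 3.0 kcal/mol of the rule the gap is 2.1 kcal/mol.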